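The forecaster could see the drawn structures, the list of bonds that change, and the method to be used; it could see no length, no bond order and no energy. The reactant `[CH3:7][NH:9][C:1](=O)C(C)C` is a secondary amide. Its carbonyl carbon C1 carries an isopropyl group and is bonded to N9, and N9 carries one hydrogen and the methyl carbon C7, to which H7 is attached. The products are `[CH2:7]=[NH:9]` and `CC(C)[CH:1]=O`. Between the two drawings, C7-H7 breaks, N9-C1 breaks and C1-H7 forms, while C7-N9 rises to a double bond. The reacting atoms C1, N9, C7 and H7 form a ring of four atoms at the transition state.

On the barrier, the forecaster reasoned that a four-membered arrangement would be a costly frame for a hydride-like shift. It reasoned further that the stabilisation of the amide linkage would have to be given up. The forecaster thought that the isopropyl group would have little electronic effect. It expected the acyl carbon to take on acylium-like character as the amide bond stretched, which should help it to accept the hydrogen. The nitrogen lone pair was expected to push that hydrogen out as the iminium-like double bond appeared. Weighing these points, the forecaster concluded that the barrier should be high, and it guessed a value inside the range that it thought usual for four-centre eliminations with hydrogen transfer to carbon.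

On the geometry, the forecaster argued that the ring would have to open enough for H7 to reach C1. It therefore expected N9-C1 to be strongly stretched at the saddle point. H7 was expected to sit between C7 and C1, with C1-H7 still well above the length of a finished aldehyde bond. The forecaster judged that a strongly elongated heavy-atom bond should make the transition state look like the fragments, and it expected a late transition state.

The energies at ωB97X-D3/def2-TZVP are electronic energies in the gas phase, each side as the set optimised it, the molecules of a side together as one complex: the energies and the saddle point come from the data set of Grambow, Pattanaik and Green, which checked that the motion of the imaginary mode fits the bonds that change and reports no path followed down from the saddle point. Ours, at B3LYP-D3(BJ)/def2-SVP on the set's geometries, are the bond orders (Wiberg, IAO basis), the IAO charges and any energy named at that level.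

The geometry comes before the energies. In the optimised amide the bond that has to break shows up as N9-C1 at 1.36 Å in the reactant. The saddle point has N9-C1 at 1.82 Å at the transition state. On this distance, the forecast of 2.00 Å for N9-C1 came out 0.18 Å too long. The hydrogen is the next thing to locate. The methyl group has C7-H7 at 1.09 Å in the reactant. At the saddle point, C7-H7 at the transition state, 1.53 Å, is longer than C1-H7, 1.28 Å. For reference, the aldehyde has C1-H7 at 1.11 Å in the products' complex. The blind forecast of 1.45 Å for C1-H7 at the transition state came out 0.17 Å too long.

The bond orders describe the same picture in another unit. The analysis finds C1-H7 with a bond order of 0.53 and N9-C1 with a bond order of 0.49. For the two breaking bonds, the bond order of C7-H7 at the transition state, 0.28, is smaller than that of N9-C1, 0.49. The bond between C7 and N9 appears as C7-N9 with a bond order of 1.35 at the transition state. Expressed as shares of the change between reactant and products, C1-H7 has made 59% of its change in bond order, and N9-C1 has made 61% of its change in bond order. N9-C1 and C1-H7 are about equally far along at the transition state. For the methyl hydrogen, C7-H7 has made 70% of its change in bond order at the transition state. Across the set, the three forming and breaking bonds have made 63% of their change in bond order on average, and the structure has a synchronicity of 0.94 at the transition state. The vibrational analysis of this structure yields a single imaginary frequency of 1134i cm-1. As to where the saddle point lies between the two sides, the blind forecast that the transition state would be late holds: the saddle point is late.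

The energies remain. The calculation assigns the step a 39.4 kcal/mol reaction energy. The back reaction faces a 55.6 kcal/mol reverse barrier above the products' complex. In the forward direction the saddle point stands at a barrier of 95.0 kcal/mol above the reactant. Against this number, the blind forecast of 86.0 kcal/mol for the barrier came out 9.0 kcal/mol too low.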